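`C=C/[CH:8]=[N+:1](/C)[CH2-:7].NC(=O)[CH:4]=[CH2:5]>>C=C[C@H:8]1[N:1](C)[CH2:7][C@@H:4](C(N)=O)[CH2:5]1`

`C=C/[CH:8]=[N+:1](/C)[CH2-:7].C[Se][CH:4]=[CH2:5]>>C=C[C@H:8]1[N:1](C)[CH2:7][C@@H:4]([Se]C)[CH2:5]1`

Taken from left to right as drawn, the one reaction is a 1,3-dipolar cycloaddition of an azomethine ylide to an alkene and so is the other.

Both reactions start from the same azomethine ylide on the left-hand side: C8 carries a vinyl group and is double-bonded to N1, N1 carries a methyl group and the formal plus charge, and C7 is a methylene end with the formal minus charge. Beside it stands an alkene with its double bond running from C5 to C4, and C5 is a bare methylene end. In the carbamoyl member, C4 carries the carbamoyl group; in the methylseleno member, it carries the methylseleno group. The right-hand side of each reaction is one molecule, built on a ring of five atoms: N1, C7, C4, C5 and C8. Two bonds are new there, C8-C5 and C7-C4. C5-C4 drops to a single bond, the double bond from C8 to N1 is now a single bond, and the formal charges on N1 and C7 are gone. The changed group stays on C4 on both sides. On the left, that carbon is an alkene carbon; on the right, it is a ring carbon. Either way, the group sits directly on an atom whose bonds change.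

Structures are not part of the comparison: reactants and products are those of B3LYP-D3(BJ)/def2-SVP, and so are the harmonic frequencies; the reaction energies compared come from the single level B3LYP-D3(BJ)/def2-SVP, for the gas phase; for both members the reaction energy is taken between the separate, relaxed molecules of the two sides, right-hand side less left-hand side; which member has the lower, that is the more negative, reaction energy is said only for differences above 1.0 kcal/mol; free energy is meant at 298.15 K, with each molecule as an ideal gas at 1 atm; a product that is one molecule has less free motion than the two reactants had, and only the free energy counts that loss of entropy.

For the reaction energy in electronic energy the calculation returns -64.1 kcal/mol for the carbamoyl member and -60.7 kcal/mol for the methylseleno member: a difference of 3.4 kcal/mol, and the carbamoyl member lies lower.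

The carbamoyl member has a reaction energy of -44.1 kcal/mol in free energy, the methylseleno member one of -42.0 kcal/mol; the carbamoyl member's reaction energy is the lower of the two, by 2.1 kcal/mol.

Subtracting the carbamoyl member's reaction energy from the methylseleno member's gives the energy of a formal exchange: the methylseleno member's reaction forwards, the carbamoyl member's backwards.

On going from electronic energy to free energy the reaction energy of the carbamoyl member shifts by +20.0 kcal/mol, the one of the methylseleno member by +18.7 kcal/mol; with its sign, the difference is +3.4 kcal/mol before and +2.1 kcal/mol after the change, 1.3 kcal/mol apart.

In this class, where 381 pairs of 354 reactions are counted, a pair's difference changes by a median of 0.5 kcal/mol, against 18.6 kcal/mol for a reaction energy alone, both as sizes; in eight pairs out of ten the change is 1.0 kcal/mol or less; ranking is possible in electronic energy for 298 pairs: in free energy the ranking comes out the same in 278, opposite in none, too close to call in 20; that count includes this pair.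

For a pair of the class that was not counted, the difference in free energy can be put equal to the one in electronic energy, a rule that is off by 1.0 kcal/mol or less eight times out of ten; the ranking is kept in 278 of 298 ranked pairs; for a single reaction energy the median shift is 18.6 kcal/mol, two times the difference's 0.5 kcal/mol or more; whether the harmonic treatment is right in itself, these counts do not say.

This pair: a change of 1.3 kcal/mol in the difference, outside the 1.0 kcal/mol that covers eight pairs in ten; the carbamoyl member stays the lower member, in electronic energy and in free energy.

How often such an estimate holds was counted on some computed cases of the class; for further cases it may hold less often.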